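`C[C:9]1(C)[CH:5]=[CH:6][CH:1]=[C:4](C2CCC2)[S:7]1`

Two methyl groups sit on C9, a cyclobutane ring hangs on C4, and S7 is bonded to both of these carbons, as the left side of `C[C:9]1(C)[CH:5]=[CH:6][CH:1]=[C:4](C2CCC2)[S:7]1>>C[C:9](C)=[CH:5]/[CH:6]=[CH:1]\[C:4](C1CCC1)=[S:7]` makes plain. Count the ring before anything else: S7, C9, C5, C6, C1 and C4 make a six-membered ring, and it holds the double bonds C5-C6 and C1-C4. On the right the ring is open. S7-C9 breaks. S7-C4 rises to a double bond, C9-C5 rises to a double bond and C6-C1 rises to a double bond. C5-C6 drops to a single bond and C1-C4 drops to a single bond. So each double bond has moved one place along the chain, and C4 ends up carrying the sulfur as a thiocarbonyl group, with the cyclobutane ring still on it. C9 ends up as the end of the chain with its two methyl groups.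

As drawn, from left to right, this step is a six-electron ring opening of a 2H-thiopyran, in which the bond from sulfur to the saturated ring carbon breaks, to an open-chain thiocarbonyl compound with a cis middle double bond.

The saddle point and the minima on both sides were optimised at B3LYP-D3(BJ)/def2-SVP in the gas phase, and every other level in these notes is a single point on those geometries. What does it cost to reach the saddle point? Where does the open-chain product lie relative to the ring? And how far do the barriers at the other levels stand from the one at the geometry's own level? Reminder for rereading: keep each number tied to its level.

Unless something else is named, an energy here is an electronic energy at B3LYP-D3(BJ)/def2-SVP in the gas phase, and a barrier is counted from the reactant at its lowest located minimum. The climb from the ring to the saddle point comes out as a barrier of 23.5 kcal/mol in electronic energy above the reactant at its lowest located minimum at B3LYP-D3(BJ)/def2-SVP in the gas phase. For the whole step from ring to open chain, the calculation gives a reaction energy of 12.3 kcal/mol in electronic energy between the reactant and the product, each at its lowest located minimum at B3LYP-D3(BJ)/def2-SVP in the gas phase.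

Now the other levels, one at a time. First comes the level that keeps the basis set of the geometry and swaps the functional. This single point yields a barrier of 27.6 kcal/mol in electronic energy above the reactant at its lowest located minimum at PBE0-D3(BJ)/def2-SVP//B3LYP-D3(BJ)/def2-SVP in the gas phase. Beside it stands a reaction energy of 17.0 kcal/mol in electronic energy between the reactant and the product, each at its lowest located minimum at PBE0-D3(BJ)/def2-SVP//B3LYP-D3(BJ)/def2-SVP in the gas phase. With B3LYP-D3(BJ)/def2-SVP as the reference, PBE0-D3(BJ)/def2-SVP//B3LYP-D3(BJ)/def2-SVP gives a barrier, counted from the reactant at its lowest located minimum, that is 4.1 kcal/mol higher, in electronic energy in the gas phase.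

The next level changes the functional and the basis set at once. Here the saddle point sits at a barrier of 29.7 kcal/mol in electronic energy above the reactant at its lowest located minimum at M06-2X/6-31G(d)//B3LYP-D3(BJ)/def2-SVP in the gas phase. The open-chain end has a reaction energy of 16.8 kcal/mol in electronic energy between the reactant and the product, each at its lowest located minimum at M06-2X/6-31G(d)//B3LYP-D3(BJ)/def2-SVP in the gas phase. With B3LYP-D3(BJ)/def2-SVP as the reference, M06-2X/6-31G(d)//B3LYP-D3(BJ)/def2-SVP gives a barrier, counted from the reactant at its lowest located minimum, that is 6.2 kcal/mol higher, in electronic energy in the gas phase.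

The last level brings a fourth functional and a third basis set. This single point has a barrier of 30.5 kcal/mol in electronic energy above the reactant at its lowest located minimum at ωB97X-D/def2-TZVP//B3LYP-D3(BJ)/def2-SVP in the gas phase. For the whole step there is a reaction energy of 16.0 kcal/mol in electronic energy between the reactant and the product, each at its lowest located minimum at ωB97X-D/def2-TZVP//B3LYP-D3(BJ)/def2-SVP in the gas phase. With B3LYP-D3(BJ)/def2-SVP as the reference, ωB97X-D/def2-TZVP//B3LYP-D3(BJ)/def2-SVP gives a barrier, counted from the reactant at its lowest located minimum, that is 7.0 kcal/mol higher, in electronic energy in the gas phase.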